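The bonds change in a ring of six reacting atoms at the saddle point of this step: `Br[C:9]([CH:3]=[CH2:1])=[CH2:8].Fc1ccccc1C[CH:4]=[O:7]>>Fc1ccccc1C[C@H:4]1[CH2:8][C:9](Br)=[CH:3][CH2:1][O:7]1`. That ring runs from C8 through C9 and C3 to C1 in the diene `C=CC(=C)Br`, then on to O7 and C4 of the partner `O=CCc1ccccc1F`.

What must change along that ring? Two bonds form, C8-C4 and C1-O7, and they close the six-membered ring of the product `Fc1ccccc1C[C@H:4]1[CH2:8][C:9](Br)=[CH:3][CH2:1][O:7]1`. C4-O7 drops to a single bond. C8-C9 and C3-C1 each drop to a single bond too, and C9-C3 rises to a double bond. The bromine stays on C9, and the fluorobenzyl group stays on C4. As drawn, from left to right, this step is a hetero-Diels-Alder reaction of a diene with a heterodienophile. In the calculation, the transition state has the endo shape.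

Where do the structures come from? The saddle point and the minima on both sides were optimised at B3LYP-D3(BJ)/def2-SVP in the gas phase. Every other level here is a single point on those geometries.

How high is the barrier on these structures? The setting, unless another is named: electronic energy, B3LYP-D3(BJ)/def2-SVP, the gas phase, with a barrier measured from the separated molecules. The optimised saddle point carries an 18.5 kcal/mol barrier at B3LYP-D3(BJ)/def2-SVP in the gas phase, in electronic energy, above the separated molecules.

What do the two single-point levels give for this saddle point? Taking the basis sets in turn, the calculation arrives at a 25.5 kcal/mol barrier at B3LYP/6-31G(d)//B3LYP-D3(BJ)/def2-SVP in the gas phase, in electronic energy, above the separated molecules. Beside it stands a 26.5 kcal/mol barrier at B3LYP/def2-SVP//B3LYP-D3(BJ)/def2-SVP in the gas phase, in electronic energy, above the separated molecules.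

What separates the two sides of the step, the starting molecules and the product? On the geometry's own level, the step has a reaction energy of -29.7 kcal/mol at B3LYP-D3(BJ)/def2-SVP in the gas phase, in electronic energy, between the separate, relaxed molecules of the two sides. The first single-point level gives a reaction energy of -24.3 kcal/mol at B3LYP/6-31G(d)//B3LYP-D3(BJ)/def2-SVP in the gas phase, in electronic energy, between the separate, relaxed molecules of the two sides. The second gives a reaction energy of -23.8 kcal/mol at B3LYP/def2-SVP//B3LYP-D3(BJ)/def2-SVP in the gas phase, in electronic energy, between the separate, relaxed molecules of the two sides.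

How far does each single-point barrier lie from the barrier of the geometry's own level? Here the two levels come in the same order. Set against B3LYP-D3(BJ)/def2-SVP, B3LYP/6-31G(d)//B3LYP-D3(BJ)/def2-SVP raises the barrier, counted from the separated molecules, by 7.0 kcal/mol; both barriers are in electronic energy in the gas phase. For the remaining level, set against B3LYP-D3(BJ)/def2-SVP, B3LYP/def2-SVP//B3LYP-D3(BJ)/def2-SVP raises the barrier, counted from the separated molecules, by 8.0 kcal/mol; both barriers are in electronic energy in the gas phase.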